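The diene `FC(F)(F)[C:1]([CH:6]=[CH2:4])=[CH2:3]` carries a trifluoromethyl group on C1, and the alkyne `N#C[C:8]#[CH:7]` carries a cyano group on C8. The reaction as drawn is `FC(F)(F)[C:1]([CH:6]=[CH2:4])=[CH2:3].N#C[C:8]#[CH:7]>>N#C[C:8]1=[CH:7][CH2:4][CH:6]=[C:1](C(F)(F)F)[CH2:3]1`. Two bonds form, C4-C7 and C3-C8, and a six-membered ring closes. C1 forms neither of them. It stands next to C3, one of the two diene termini, and C3 is the atom that bonds to C8, the carbon with the cyano group. In the ring, C6-C1 rises to a double bond, C4-C6 and C1-C3 each drop to a single bond, and C7-C8 drops from a triple to a double bond. The second member differs in this one group: in `C[C:1]([CH:6]=[CH2:4])=[CH2:3]` a methyl group stands on C1, and the alkyne is the same.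

The forecaster reasoned that the diene would act as the electron donor and the alkyne as the acceptor. The methyl group should push electron density into the diene and raise its highest occupied orbital, which should narrow the gap to the empty orbital of the alkyne. The trifluoromethyl group should do the opposite, and its strong inductive withdrawal would lower that occupied orbital and widen the gap. The forecaster thought that the alkyne would offer too little donation of its own to compensate through the reverse interaction. The trifluoromethyl group near the forming C3-C8 bond was thought to add a further penalty in the same direction. The forecaster judged that the internal position of the group would limit its influence on the frontier orbitals. The forecaster concluded that the methyl member would have the lower barrier, and it guessed a definite size for the gap between the two barriers.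

Unless something else is named, an energy here is an electronic energy at ωB97M-V/def2-TZVP on geometries from B3LYP-D3(BJ)/def2-SVP in the gas phase and a barrier is counted from the separated molecules. The blind forecast that the methyl member would have the lower barrier does not hold: the barrier in electronic energy above the separated molecules at ωB97M-V/def2-TZVP//B3LYP-D3(BJ)/def2-SVP in the gas phase for the methyl member, 20.0 kcal/mol, is higher than that for the trifluoromethyl member, 18.8 kcal/mol. On the size of the gap, the blind forecast of 3.0 kcal/mol for the gap by which the methyl member would lie below the other, both barriers taken in electronic energy above the separated molecules at ωB97M-V/def2-TZVP//B3LYP-D3(BJ)/def2-SVP in the gas phase, came out 4.2 kcal/mol too large. In the calculation, the barrier in electronic energy above the separated molecules at ωB97M-V/def2-TZVP//B3LYP-D3(BJ)/def2-SVP in the gas phase of the trifluoromethyl member lies 1.2 kcal/mol below that of the methyl member.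

Next come the transition states of the two members, each with a ring of six reacting atoms. The bond orders are of Wiberg's kind, in the IAO basis, at B3LYP-D3(BJ)/def2-SVP. The bond to ask about is C3-C8, which closes beside the varied group, and then C4-C7 at the other terminus. The two members are about the same in the mean share of their change in bond order that the two forming bonds have made, the share of its change in bond order that C4-C7 has made, the share of its change in bond order that C3-C8 has made and the synchronicity, all at the transition state. Within the methyl member, at the transition state of the methyl member, C4-C7 is further along than C3-C8. For the position of the saddle point along the path, the transition state is early in both members.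

The step ends at `N#C[C:8]1=[CH:7][CH2:4][CH:6]=[C:1](C(F)(F)F)[CH2:3]1` for the trifluoromethyl member and at `C[C:1]1=[CH:6][CH2:4][CH:7]=[C:8](C#N)[CH2:3]1` for the methyl member. The reaction energy in electronic energy between the separate, relaxed molecules of the two sides at ωB97M-V/def2-TZVP//B3LYP-D3(BJ)/def2-SVP in the gas phase for the methyl member, -69.0 kcal/mol, is higher than that for the trifluoromethyl member, -70.3 kcal/mol. The barrier in electronic energy above the separated molecules at B3LYP-D3(BJ)/def2-SVP in the gas phase for the methyl member, 13.8 kcal/mol, and that for the trifluoromethyl member, 13.2 kcal/mol, are about the same.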